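I start from the drawing. The step is `CC(=O)/[CH:3]=[N+:9](\C)[CH2-:4].CN(C)[CH:5]=[CH2:2]>>CC(=O)[C@@H:3]1[N:9](C)[CH2:4][CH2:2][C@@H:5]1N(C)C`. I read the groups off it one atom at a time. C3 carries an acetyl group and one hydrogen. Next to it stands N9, which carries a methyl group and the formal positive charge. On the other side of N9 stands C4, a methylene end with the formal negative charge. So C3, N9 and C4 make up the reacting unit of the first partner, with the acetyl group on one terminus and only hydrogens on the other. Now the second partner. C5 carries the dimethylamino group and one hydrogen, and it is double-bonded to C2. C2 is a methylene end with two hydrogens.

As drawn, from left to right, this step is a 1,3-dipolar cycloaddition of an azomethine ylide to an alkene.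

I match the ends by the product as drawn. C3 is joined to C5 there. C4 is joined to C2 there. So two bonds form, C3-C5 and C4-C2. The carbon with the acetyl group meets the carbon with the amino group, and the two methylene ends meet each other. In the same step, C5-C2 and C3-N9 each drop to a single bond. The product holds a ring of five atoms, one of them nitrogen.

The path runs in one stage. I follow it from the reactant end. The transition state on it is endo, with the acetyl carbonyl group s-cis to the reacting C3-N9 double bond. I fix my terms now. Energies are given in electronic energy at B3LYP-D3(BJ)/def2-SVP in the gas phase and a barrier is counted from the complex of the two partners, unless something else is named. By bond order is meant the Wiberg bond order in the IAO basis.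

Where does the transition state lie? The transition state is reached at 31% of the stretch of the path in which the bonds change. I look at C3-C5 and C4-C2 at that spot. 31% of the way along the stretch of the path in which the bonds change, the electronic energy at B3LYP-D3(BJ)/def2-SVP in the gas phase lies 7.7 kcal/mol above the complex of the two partners; C3-C5 measures 2.82 Å (bond order 0.16), C4-C2 measures 2.09 Å (0.46). The climb on this path comes out as a 7.7 kcal/mol barrier at B3LYP-D3(BJ)/def2-SVP in the gas phase, in electronic energy, above the complex of the two partners. The same saddle point also carries a 12.3 kcal/mol barrier at ωB97M-V/def2-TZVP//B3LYP-D3(BJ)/def2-SVP in the gas phase, in electronic energy, above the complex of the two partners.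

How far have the two forming bonds come at that saddle point? The two forming bonds have made 31% of their change in bond order at the transition state, on average: by that measure (under 40% early, over 60% late) it is early; where it lies on the way, in per cent of the stretch, is another measure. Which of the two has come further? At the transition state, C4-C2 is further along than C3-C5. Do the two bonds change together or one after the other? Along the path C3-C5 lags behind C4-C2. I pin each bond to its own place on the stretch. C4-C2 is half changed at 33% of the stretch of the path in which the bonds change, and C3-C5 is half changed at 68% of that stretch.

I read C3-C5 and C4-C2 once again, at the close of the stretch. 100% of the way along the stretch of the path in which the bonds change, the electronic energy at B3LYP-D3(BJ)/def2-SVP in the gas phase lies 18.2 kcal/mol below the complex of the two partners; C3-C5 measures 1.77 Å (bond order 0.81), C4-C2 measures 1.55 Å (0.98). The point at 100% of that stretch is not the path's end: its energy stands 10.0 kcal/mol above the minimum at the product end of the path. The step carries a reaction energy of -28.2 kcal/mol at B3LYP-D3(BJ)/def2-SVP in the gas phase, in electronic energy, between the minima at the two ends of the path. For steps of this kind the more reliable ωB97M-V/def2-TZVP puts the reaction energy about 9 kcal/mol lower than B3LYP-D3(BJ)/def2-SVP does, which would make it about -37 kcal/mol for this step.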